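`F[C:1]F.COC[C:2](C)=[CH2:7]`

Study notes, carbene step. Start from the drawing. C1 carries two fluorines and no hydrogen, and in the reactant it has only those two bonds. C2 is the inner alkene carbon: it bears a methyl group and a methoxymethyl chain, and the ether oxygen of that chain stands two bonds away from C2. C7 is the outer alkene carbon, a methylene end with two hydrogens and no other group. So the two ends of the double bond look different: C2 has two carbon groups on it, C7 has none.

Reaction as drawn: `F[C:1]F.COC[C:2](C)=[CH2:7]>>COC[C@@:2]1(C)[C:1](F)(F)[CH2:7]1`.

As drawn, from left to right, this step is an addition of a singlet carbene to an alkene (cyclopropanation).

Two bonds form, C1-C7 and C1-C2, and both of them end on C1. C1 goes from two bonds as drawn to four. C7-C2 drops to a single bond. The methyl group, the chain and the two fluorines stay where they are in the drawing, and nothing in the chain changes its connections. The product as drawn holds a three-membered ring, and its carbon with the methyl group and the chain is a stereocentre.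

Three things to pin down along the path: where the transition state sits, how far the new bonds have come there, and how high the climb is. Conventions for these notes: unless the sentence names something else, read every energy as electronic energy at B3LYP-D3(BJ)/def2-SVP in the gas phase and every barrier as measured from the complex of the two partners. Also, charges are IAO charges and bond orders are Wiberg bond orders in the IAO basis.

Take the distances from C1 to C7 and to C2. Once 2% of the stretch of the path in which the bonds change lies behind, the electronic energy at B3LYP-D3(BJ)/def2-SVP in the gas phase has come to 0.9 kcal/mol above the complex of the two partners; C1-C7 measures 2.59 Å (bond order 0.11), C1-C2 measures 2.90 Å (0.08).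

Where does the transition state lie? The transition state comes at 38% of the stretch of the path in which the bonds change.

How far have the two forming bonds come at that saddle point? The two forming bonds have made 37% of their change in bond order at the transition state, on average: by that measure (under 40% early, over 60% late) it is early; where it lies on the way, in per cent of the stretch, is another measure.

How high is the climb? It comes out as a barrier that comes to 4.0 kcal/mol above the complex of the two partners, in electronic energy at B3LYP-D3(BJ)/def2-SVP in the gas phase. Beside it stands a barrier that comes to 10.0 kcal/mol above the complex of the two partners, in electronic energy at ωB97M-V/def2-TZVP//B3LYP-D3(BJ)/def2-SVP in the gas phase.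

The path runs in one stage.

Now back to C1-C7 and C1-C2 at one more point of the stretch. Once 97% of the stretch of the path in which the bonds change lies behind, the electronic energy at B3LYP-D3(BJ)/def2-SVP in the gas phase has come to 24.1 kcal/mol below the complex of the two partners; C1-C7 measures 1.47 Å (bond order 1.00), C1-C2 measures 1.78 Å (0.80).

At 97% of that stretch the path is not yet at its end: the energy there lies 26.4 kcal/mol above the minimum at the product end of the path.

The calculation gives a reaction energy of -50.5 kcal/mol between the minima at the two ends of the path, in electronic energy at B3LYP-D3(BJ)/def2-SVP in the gas phase.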